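Student: How high is the barrier when `[H]/N=C\C(=O)N(C)CC` throws out carbon monoxide in one step, and what does the transition state look like?

Tutor: Let me start with somebody who saw only the drawn structures. The forecaster pictured a single motion in which the carbonyl carbon leaves while the amide nitrogen swings across to the imine carbon. It reasoned that the nitrogen would bridge the two carbons in a small ring at the top of the path. The forecaster thought the nitrogen should migrate readily, since its lone pair could start the new bond while the old one was still partly there. It reasoned that the methyl and ethyl groups on the nitrogen would help it through the bridging stage. The forecaster argued that the imine would take up electron density as the neighbouring carbon-carbon bond weakened. Against that, the forecaster judged that cutting two sigma bonds at once should be costly, and that the cramped ring would add to the cost. On the geometry, it expected the breaking carbon-carbon bond to be stretched well past an ordinary single bond. The new carbon-nitrogen bond was expected to be still long at that point. The forecaster concluded that both changes would stand near the middle of their course, and that the transition state would therefore be central.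

Now read the structures yourself before any number comes in. The labelled reaction is `[H]/N=[CH:2]\[C:8](=[O:3])[N:6](C)CC>>[O+:3]#[C-:8].[H]/N=[CH:2]\[N:6](C)CC`. C8 is the carbonyl carbon, and it is joined to C2, to N6 and to O3. C2 is the imine carbon, and N6 carries the methyl and the ethyl group. To reach the products `[C-:8]#[O+:3]` and `[H]/N=[CH:2]\[N:6](C)CC`, N6-C2 forms, C8-C2 breaks and N6-C8 breaks. Three of the four labelled atoms, N6, C8 and C2, make up the ring at the transition state, and O3 stands outside it on C8.

Take the new bond to begin with. The optimised saddle point has N6-C2 measuring 1.66 Å at the transition state, and the product end shows N6-C2 measuring 1.38 Å at the product end of the path. For this distance, the blind forecast of 1.90 Å for N6-C2 at the transition state came out 0.24 Å too long.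

Next comes the bond between the two carbons. It starts as C8-C2 measuring 1.52 Å at the reactant end of the path, and the saddle point has C8-C2 measuring 1.64 Å at the transition state. The forecast of 1.95 Å for C8-C2 came out 0.31 Å too long.

The third side of the ring is the old amide bond. In the calculation it goes from N6-C8 measuring 1.37 Å at the reactant end of the path to N6-C8 measuring 1.76 Å at the transition state. The vibration that carries the molecule over the top is a single imaginary frequency of 626i cm-1, and of the stretching of the three forming and breaking bonds in the imaginary mode, N6-C8 makes up 44%.

Lengths tell only part of how far a bond has come, and for the rest we need bond orders. A word on terms: by bond order is meant the Wiberg bond order in the IAO basis, by charge the IAO charge, at B3LYP-D3(BJ)/def2-SVP. In those terms N6-C2 has covered 54% of the way to its product bond order at the transition state, and N6-C8 has covered 53% of the way to its product bond order. For the carbon-carbon bond, C8-C2 has covered 26% of the way to its product bond order. That bond is less far along than the forecaster expected when it placed both changes near the middle of their course. The carbonyl bond outside the ring appears as C8-O3 with a bond order of 2.04. Over the ring as a whole, on average the three forming and breaking bonds stand at 44% of their change in bond order. As for where the saddle point lies on the path, the blind forecast that the transition state would be central holds: this is a central transition state.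

That leaves your question about the height. The convention for the energies is this: the level is M06-2X/def2-TZVP//B3LYP-D3(BJ)/def2-SVP in the gas phase and the energies are given in electronic energy, unless something else is named; a barrier is counted from the minimum at the reactant end of the path. Across the whole step the calculation finds a 9.0 kcal/mol reaction energy in electronic energy between the minima at the two ends of the path at M06-2X/def2-TZVP//B3LYP-D3(BJ)/def2-SVP in the gas phase. The climb to the three-membered ring is a barrier in electronic energy above the minimum at the reactant end of the path at M06-2X/def2-TZVP//B3LYP-D3(BJ)/def2-SVP in the gas phase that comes to 77.9 kcal/mol. Set against that figure, the blind forecast of 52.0 kcal/mol for the barrier in electronic energy above the minimum at the reactant end of the path at M06-2X/def2-TZVP//B3LYP-D3(BJ)/def2-SVP in the gas phase came out 25.9 kcal/mol too low.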